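Start at the reactant end of the path, where every bond still stands as drawn, and take nothing on trust beyond the drawing: `C[N:4](C)Cc1ccc(Cl)cc1.C#C[CH2:7][Br:8]>>C#C[CH2:7][N+:4](C)(C)Cc1ccc(Cl)cc1.[Br-:8]`. The step drawn here, read from left to right, is a Menshutkin reaction (an amine with an alkyl halide). What does the drawing itself vouch for? On the left, N4 carries two methyl groups and a methylene that links it to a benzene ring with a chlorine on it; it has three bonds to carbon and no formal charge. C7 holds two hydrogens and is joined to the alkyne carbon and to Br8. On the right, N4 has four bonds to carbon and a formal positive charge, and Br8 stands alone as bromide with a formal negative charge. One bond forms and one breaks: N4-C7 forms, C7-Br8 breaks. The triple bond, the ring and its chlorine keep their connections on both sides. C7 is the atom the two changing bonds share, so that carbon is the one to watch.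

The drawing gives connections and formal charges; distances, heights and the place of the transition state are for the calculation to supply. Its conventions come now. Energies are given in electronic energy at B3LYP-D3(BJ)/ma-def2-SVP (with p functions on hydrogen) in a conductor-like polarizable continuum model of acetonitrile, unless something else is named, and a barrier is counted from the complex of the two partners; the geometries were optimised in that medium too. Charges are IAO charges and bond orders are Wiberg bond orders in the IAO basis. The path runs in one stage.

Where, then, does the transition state lie? The transition state lies at 35% of the stretch of the path in which the bonds change. Judged by how far the bond changes have come, the transition state is early. What does reaching it cost? The calculation returns a barrier in electronic energy above the complex of the two partners at B3LYP-D3(BJ)/ma-def2-SVP (with p functions on hydrogen) in a conductor-like polarizable continuum model of acetonitrile that comes to 5.5 kcal/mol. Beside it stands a barrier in electronic energy above the complex of the two partners at ωB97M-V/def2-TZVP//B3LYP-D3(BJ)/ma-def2-SVP (with p functions on hydrogen) in a conductor-like polarizable continuum model of acetonitrile that comes to 12.1 kcal/mol.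

Back to the atoms, then: a height alone says nothing of where they stand. Past the transition state, how far does C7 stand from N4, how far from Br8, and what bond order does each pair keep? At 49% of the stretch of the path in which the bonds change the electronic energy at B3LYP-D3(BJ)/ma-def2-SVP (with p functions on hydrogen) in a conductor-like polarizable continuum model of acetonitrile is 4.3 kcal/mol above the complex of the two partners, with N4-C7 at 2.20 Å (bond order 0.37), C7-Br8 at 2.55 Å (0.36). Further on, what remains of C7-Br8, and what has N4-C7 become? At 97% of that stretch the energy is -16.8 kcal/mol, with N4-C7 at 1.66 Å (bond order 0.83), C7-Br8 at 2.98 Å (0.04). At 97% of that stretch the path is not yet at its end: the energy there lies 11.2 kcal/mol above the minimum at the product end of the path. The calculation gives a reaction energy of -28.0 kcal/mol in electronic energy between the minima at the two ends of the path at B3LYP-D3(BJ)/ma-def2-SVP (with p functions on hydrogen) in a conductor-like polarizable continuum model of acetonitrile.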